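`[Rh+2:6]<-1<-2<-3<-4(<-[c]5([c-]4([c]1(C)[c]2([c]53C)C)C)C)([O:3]C(=[O:4])C)<-[n:2]1c(nnc2ccccc21)-c1cccc[cH:1]1`

Beside Rh6 sit N2, a ring nitrogen of a benzotriazine, and O3, a carboxylate oxygen; the carbon next to N2 carries a phenyl ring, and C1 on that ring holds H1. Here is the step: `[Rh+2:6]<-1<-2<-3<-4(<-[c]5([c-]4([c]1(C)[c]2([c]53C)C)C)C)([O:3]C(=[O:4])C)<-[n:2]1c(nnc2ccccc21)-c1cccc[cH:1]1>>[Rh+2:6]1<-2<-3<-4<-5(<-[c]6(C)[c]5(C)[c]4(C)[c]3([c-]26C)C)(<-[O:3]=C([OH:4])C)<-[n:2]2c(nnc3ccccc23)-c2[c:1]1cccc2`

The step is a metalation of an aromatic carbon by rhodium, with the proton passed to a bound carboxylate. Take the metal first. The ligands of Rh6 at the start include pentamethylcyclopentadienyl and acetate. What do the marks around the metal stand for? Arrows in the drawing mark ligand atoms that lend electrons to the metal, and neighbouring carbons with arrows are held side-on as one unit. A neural network potential named OrbMol v2 produced both geometries and energies. Now for the atoms that move. By the drawing, Rh6-C1 and H1-O4 form, and C1-H1 breaks.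

That leaves a few things the drawing keeps open. Does C1 already lie against the metal when the step begins? At the start C1 touches Rh6, though the drawing shows no bond. Where does the carboxylate stand at that moment? The start is the form with one arm of the carboxylate free, and the cost of getting there from the chelate is left out. What charge does the whole carry, and does a partner ion come along? The complex is a singly charged cation, computed without a counterion. This is a single step of the cycle, from a complex taken as already formed.

Follow the metal onto the carbon. Rh6-C1 is 2.59 Å in the first minimum, 2.23 Å in the transition structure and 2.04 Å in the second minimum. Then watch the hydrogen leave C1. In the first minimum C1-H1 is 1.10 Å, at the saddle point 1.32 Å. Its arrival on O4 runs alongside. At the transition state H1-O4 is 1.34 Å, in the second minimum 0.98 Å. At the saddle point the angle C1-H1-O4 comes to 165°. Now the two atoms that stay on the metal. At the transition state Rh6-N2 stands at 2.12 Å; it is 2.13 Å in the first minimum and 2.11 Å in the second minimum. Rh6-O3 reads 2.10 Å in the transition state, against 2.04 Å in the first minimum and 2.17 Å in the second minimum. The ring that closes through N2 and C1 carries its own angle. The angle N2-Rh6-C1 moves from 76° at the saddle to 78° in the second minimum. The angle O3-Rh6-C1 measures 102° in the transition state.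

OrbMol v2 approximates ωB97M-V/def2-TZVPD, and a small network taught at that level on like steps corrected its electronic energies. Zero-point energy is left out of the electronic energies, while a hydrogen moves in this step. Gas-phase electronic energy is meant, measured from the starting form. From the first minimum the step faces an activation barrier of 6.7 kcal/mol. The path began from a single initial conformer. The second minimum sits 9.5 kcal/mol below the first. The second minimum faces a return barrier of 16.2 kcal/mol.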